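Start with what sits on the reacting atoms. The reaction as drawn is `C[C:8]#[N+:7][CH2-:1].C[C:9]#[C:3]c1ccccn1>>C[C:8]1=[N:7][CH2:1][C:3](c2ccccn2)=[C:9]1C`. In one partner, C8 carries a methyl group, N7 carries the formal positive charge, and C1 is a bare methylene end with the formal negative charge. In the other partner, C9 carries a methyl group and C3 carries a pyridine ring, joined through the ring carbon next to the ring nitrogen. Two new bonds form, C8-C9 and C1-C3. The product carries a five-membered ring.

As drawn, from left to right, this step is a 1,3-dipolar cycloaddition of a nitrile ylide to an alkyne.

The forecaster reasoned that this ylide would act as a highly reactive partner with a high-lying occupied orbital. It expected the pyridine ring to lower the acceptor orbital of the alkyne and ease the attack of C1 on C3 (probably a mistake about the site, since such a ring makes the far carbon, C9, the electrophilic end). The forecaster thought the methyl groups on C8 and C9 would work against this. It expected a barrier above that of the parent dipole with a bare alkyne and below that of an unactivated cycloaddition. The forecaster reasoned that new sigma bonds would replace a triple bond and a separated pair of charges. It concluded that the reaction should run downhill.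

How high is the climb? From here on, what follows is electronic energy at ωB97M-V/def2-TZVP on geometries from B3LYP-D3(BJ)/def2-SVP in the gas phase wherever nothing else is named, with each barrier counted from the separated molecules. The step meets a barrier in electronic energy above the separated molecules at ωB97M-V/def2-TZVP//B3LYP-D3(BJ)/def2-SVP in the gas phase that comes to 7.6 kcal/mol. For the climb, the blind forecast of 10.0 kcal/mol for the barrier in electronic energy above the separated molecules at ωB97M-V/def2-TZVP//B3LYP-D3(BJ)/def2-SVP in the gas phase was 2.4 kcal/mol too high.

The two partners also form a complex at the reactant end of the path, and that minimum is a second starting point. From there the calculation reaches a barrier in electronic energy above the complex of the two partners at ωB97M-V/def2-TZVP//B3LYP-D3(BJ)/def2-SVP in the gas phase that comes to 13.1 kcal/mol. Counted from the complex of the two partners the barrier in electronic energy at B3LYP-D3(BJ)/def2-SVP in the gas phase is 8.0 kcal/mol higher than counted from the separated molecules. The depth of the complex is no sharp number here: in a double-zeta basis close partners borrow each other's basis functions, and that lowers both the complex and the transition state by a few kcal/mol against the separated molecules.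

Now for the same structures under other methods. On the geometries optimised at B3LYP-D3(BJ)/def2-SVP, the saddle point's and those of the minima on both sides, the barrier in electronic energy above the separated molecules in the gas phase comes to 4.3 kcal/mol at B3LYP-D3(BJ)/def2-SVP, 10.4 kcal/mol at B3LYP/6-31G(d), 3.1 kcal/mol at B3LYP-D3(BJ)/6-31G(d), 7.9 kcal/mol at M06-2X/def2-TZVP and 7.6 kcal/mol at ωB97M-V/def2-TZVP. Going from B3LYP-D3(BJ)/def2-SVP to B3LYP/6-31G(d)//B3LYP-D3(BJ)/def2-SVP, in electronic energy in the gas phase, raises the barrier, counted from the separated molecules, by 6.1 kcal/mol. Two more shifts stand beside that one: going from B3LYP-D3(BJ)/def2-SVP to B3LYP-D3(BJ)/6-31G(d)//B3LYP-D3(BJ)/def2-SVP, in electronic energy in the gas phase, lowers the barrier, counted from the separated molecules, by 1.2 kcal/mol, and going from B3LYP-D3(BJ)/def2-SVP to M06-2X/def2-TZVP//B3LYP-D3(BJ)/def2-SVP, in electronic energy in the gas phase, raises the barrier, counted from the separated molecules, by 3.6 kcal/mol.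

That leaves the place where the step leads. The blind forecast of -58.0 kcal/mol for the reaction energy in electronic energy between the separate, relaxed molecules of the two sides at ωB97M-V/def2-TZVP//B3LYP-D3(BJ)/def2-SVP in the gas phase was 39.5 kcal/mol too high. The step has a reaction energy in electronic energy between the separate, relaxed molecules of the two sides at ωB97M-V/def2-TZVP//B3LYP-D3(BJ)/def2-SVP in the gas phase that comes to -97.5 kcal/mol. The path has a reaction energy in electronic energy between the minima at the two ends of the path at ωB97M-V/def2-TZVP//B3LYP-D3(BJ)/def2-SVP in the gas phase that comes to -91.7 kcal/mol. It also has a reaction energy in electronic energy between the minima at the two ends of the path at B3LYP-D3(BJ)/def2-SVP in the gas phase that comes to -85.9 kcal/mol.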